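`c1[c:6](c(Cl)c(OC)cc1N1CCN(CC1)C(Cn1c(c(c(C(F)(F)F)n1)Cl)C)=O)[C:2](=[O:5])[N:4]([CH3:1])[CH3:3]`

Start with the neighbours of the bond that turns. The carbonyl carbon C2 holds oxygen O5 and the ring atom C6, and the nitrogen N4 holds the methyl groups C1 and C3. Beside C6 on the benzene ring sits a chlorine, with a methoxy group next to it; further round you find a piperazine ring, whose far nitrogen carries an acyl chain ending in a pyrazole with chlorine, methyl and trifluoromethyl groups. Here is the whole molecule: `c1[c:6](c(Cl)c(OC)cc1N1CCN(CC1)C(Cn1c(c(c(C(F)(F)F)n1)Cl)C)=O)[C:2](=[O:5])[N:4]([CH3:1])[CH3:3]`. Your eye belongs on C2-N4, the link between carbonyl and nitrogen. What happens there? What happens here is a turn about the carbon-nitrogen bond of a tertiary amide. Who trades places? Before the turn C3 stands on the side of O5, and after the turn C1 does. The drawing makes C3 and C1 equivalent: the two ends differ only in how the rest is folded. A neural network potential named OrbMol v2 yielded the energies and geometries.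

Working from the drawing and the motion alone, the forecaster reasoned that the methyl groups were identical, that the turn merely swapped them, and that the end would cost essentially nothing against the start, apart from whatever the flexible remainder did in relaxing differently. It traced the barrier to the loss of donation from the nitrogen lone pair into the carbonyl as N4 twisted to a right angle, and it placed that cost at the usual level for a plain dimethyl amide in the gas phase. It recalled that an aryl group on the carbonyl carbon normally trimmed this cost a little, as the ring competed to conjugate with the carbonyl and weakened the partial double bond of the ground state. It then noted that the chlorine beside the amide forced the ring well out of the amide plane, which removed most of that competition, while the same crowding, with one methyl pressing toward the ring, destabilised the planar start and pushed the other way. It settled on a barrier like that of an ordinary hindered benzamide. At the saddle, it judged, the nitrogen would pyramidalise and lose its resonance, leaving C2-N4 stretched to something near a single bond.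

What did the calculation find? Energies are gas-phase electronic energy, measured from the starting form. It gives a climb of 18.9 kcal/mol to the saddle point and 16.5 kcal/mol for the reverse step. The path started from one starting conformer. For the barrier the forecast came to 16.0 kcal/mol, 2.9 kcal/mol too low. Counted from the start, the final form is 2.4 kcal/mol higher. On end minus start the forecaster named 0.0 kcal/mol, which is 2.4 kcal/mol too low. The potential was fitted to ωB97M-V in def2-TZVPD. What does the turning bond do? C2-N4 goes from 1.35 Å through 1.43 Å in the transition state to 1.35 Å. The guess of 1.45 Å for the axis at the transition state turned out 0.02 Å too long. And its neighbours? C2-C6 keeps the value 1.51 Å from start to end. At the saddle point C2-O5 stands at 1.21 Å; it is 1.22 Å before the turn and 1.22 Å after the turn. What of the nitrogen? At the transition state the sum of the three bond angles at N4 comes to about 330°; it is 360° before the turn and 359° after the turn. At the transition state C3 and C1 straddle the carbonyl plane and lean toward O5. How far do the methyl groups travel? The torsion angle O5-C2-N4-C3 moves from about 5° through 45° at the transition state to about -175°. At the saddle point the torsion O5-C2-N4-C1 comes to -77°; it is about 180° before the turn and about -10° after the turn. C6-C2 turns as well on the way. Just one of the two ways over the top was computed.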